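`[H]/N=[CH:2]\[C:9](C)(C)[CH2:1][NH:5]C`

Two methyl groups sit on C9 in the reaction `[H]/N=[CH:2]\[C:9](C)(C)[CH2:1][NH:5]C>>C[C:9](C)=[CH2:1].[H]/N=[CH:2]\[NH:5]C`. Sorted by what happens to the bonds, this step stands with steps that start from one molecule, from two public data sets, recomputed at one level, in which likewise a carbon-nitrogen bond forms, a carbon-carbon bond breaks, a carbon-nitrogen bond breaks and a carbon-carbon single bond becomes a double bond. The class takes in which changing bonds share an atom and leaves out all else in a structure; in size the members go up to 10 non-hydrogen atoms.

The reactant `[H]/N=[CH:2]\[C:9](C)(C)[CH2:1][NH:5]C` is an open-chain amine with an imine group at one end. Besides the methyl groups, C9 bears two further carbons: the imine carbon C2, which carries one hydrogen and a double bond to an unsubstituted nitrogen, and the methylene carbon C1. C1 bears N5, a secondary amine nitrogen with one hydrogen and one methyl group. One molecule enters the step and two leave it. A new bond, N5-C2, joins the amine nitrogen to the imine carbon. C9-C2 breaks and C1-N5 breaks in the same step, and C9-C1 rises to a double bond. At the saddle point the reacting atoms C1, C9, C2 and N5 form a ring of four atoms. New in the products are a carbon-carbon double bond in the alkene `C[C:9](C)=[CH2:1]`, where C1 is now a terminal methylene end, and, in the amidine `[H]/N=[CH:2]\[NH:5]C`, a carbon C2 that bears two nitrogens.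

In this class one molecule passes through the saddle point; its barriers here are measured from the minimum at the reactant end of the path, at B3LYP-D3(BJ)/def2-SVP, gas phase, on that level's own geometries and harmonic frequencies. Vibrations keep half a quantum each even at absolute zero: the zero-point energy; its change on the way to the saddle point goes into the barrier. This step's barrier: 67.2 kcal/mol in electronic energy, 64.7 kcal/mol with zero-point energy; the correction is -2.5 kcal/mol. 387 steps counted for the class: a median correction of -2.6 kcal/mol, four in five between -3.4 kcal/mol and -1.6 kcal/mol; this step's correction lies inside that range. For a further step of the class: its electronic barrier less 2.6 kcal/mol, margin 1.0 kcal/mol: enough in at least four of five counted steps. What the median correction gives here, 64.6 kcal/mol, misses the computed 64.7 kcal/mol by 0.1 kcal/mol: inside the margin.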